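The five-membered ring of `C[C:6]1=[C:7](C2CC2)[C:4](=O)[C:5](=[O:3])[N:8]1C` runs N8, C5, C4, C7, C6 and back to N8. N8 carries a methyl group and is bonded to the carbonyl carbon C5, whose oxygen is O3. C5 is also bonded to C4, a second carbonyl carbon, which is bonded to C7. C7 carries the cyclopropyl group, and C6, joined to C7 by the ring double bond, carries a methyl group. The reaction as drawn is `C[C:6]1=[C:7](C2CC2)[C:4](=O)[C:5](=[O:3])[N:8]1C>>C/[C:6]([C:7](C1CC1)=[C:4]=O)=[N:8]\C.[C-:5]#[O+:3]`. The step drawn here, read from left to right, is a loss of carbon monoxide from a pyrrole-2,3-dione to an imidoylketene. Two bonds break, N8-C5 and C5-C4, and C5 departs with O3. N8-C6 rises to a double bond, C4-C7 rises to a double bond, C5-O3 rises to a triple bond, and C7-C6 drops to a single bond. How high is the saddle point of this change, and what becomes of that number when the kind of energy or the level of theory is changed?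

Unless something else is named, an energy here is an electronic energy at ωB97M-V/def2-TZVP on geometries from B3LYP-D3(BJ)/def2-SVP in the gas phase, and a barrier is counted from the reactant at its lowest located minimum. The calculation gives the step a barrier of 47.1 kcal/mol in electronic energy above the reactant at its lowest located minimum at ωB97M-V/def2-TZVP//B3LYP-D3(BJ)/def2-SVP in the gas phase. Zero-point energy comes in next, with a barrier of 43.6 kcal/mol in electronic energy with zero-point energy above the reactant at its lowest located minimum at ωB97M-V/def2-TZVP//B3LYP-D3(BJ)/def2-SVP in the gas phase. Enthalpy is the following kind, with a barrier of 44.4 kcal/mol in enthalpy above the reactant at its lowest located minimum at ωB97M-V/def2-TZVP//B3LYP-D3(BJ)/def2-SVP in the gas phase. The enthalpy of activation is the enthalpy of the saddle point minus that of the reactant, each including its vibrational, rotational and translational heat terms. Free energy brings a barrier of 42.3 kcal/mol in free energy (harmonic, 1 atm) above the reactant at its lowest located minimum at ωB97M-V/def2-TZVP//B3LYP-D3(BJ)/def2-SVP in the gas phase. The treatment of low modes after Grimme gives a barrier of 42.7 kcal/mol in free energy (low modes after Grimme, 1 atm) above the reactant at its lowest located minimum at ωB97M-V/def2-TZVP//B3LYP-D3(BJ)/def2-SVP in the gas phase. The standard state is the remaining choice: the harmonic treatment has a barrier of 42.3 kcal/mol in free energy (harmonic, 1 M) above the reactant at its lowest located minimum at ωB97M-V/def2-TZVP//B3LYP-D3(BJ)/def2-SVP in the gas phase, and the Grimme treatment has a barrier of 42.7 kcal/mol in free energy (low modes after Grimme, 1 M) above the reactant at its lowest located minimum at ωB97M-V/def2-TZVP//B3LYP-D3(BJ)/def2-SVP in the gas phase.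

The geometries now stay as they are, and only the method changes. With the saddle point and the minima on both sides kept as optimised at B3LYP-D3(BJ)/def2-SVP, the barrier in electronic energy above the reactant at its lowest located minimum in the gas phase comes to 50.3 kcal/mol at B3LYP-D3(BJ)/def2-SVP, 49.0 kcal/mol at M06-2X/6-31G(d), 58.4 kcal/mol at PBE0-D3(BJ)/def2-SVP, 53.4 kcal/mol at PBE0-D3(BJ)/def2-TZVP and 47.1 kcal/mol at ωB97M-V/def2-TZVP. Three of these methods can be set beside the one that supplied the geometries. Set against B3LYP-D3(BJ)/def2-SVP, M06-2X/6-31G(d)//B3LYP-D3(BJ)/def2-SVP lowers the barrier, counted from the reactant at its lowest located minimum, by 1.3 kcal/mol, both in electronic energy in the gas phase. In the same comparison, set against B3LYP-D3(BJ)/def2-SVP, PBE0-D3(BJ)/def2-SVP//B3LYP-D3(BJ)/def2-SVP raises the barrier, counted from the reactant at its lowest located minimum, by 8.1 kcal/mol, both in electronic energy in the gas phase. The larger basis gives a further entry: set against B3LYP-D3(BJ)/def2-SVP, PBE0-D3(BJ)/def2-TZVP//B3LYP-D3(BJ)/def2-SVP raises the barrier, counted from the reactant at its lowest located minimum, by 3.1 kcal/mol, both in electronic energy in the gas phase.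

At the end of the path stand `C/N=C(\C)C(=C=O)C1CC1` and `[C-]#[O+]`. The path shows a 42.0 kcal/mol reaction energy in electronic energy between the minima at the two ends of the path at B3LYP-D3(BJ)/def2-SVP in the gas phase. The step has a 32.7 kcal/mol reaction energy in electronic energy between the minima at the two ends of the path at ωB97M-V/def2-TZVP//B3LYP-D3(BJ)/def2-SVP in the gas phase.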